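`Cl[c:3]1o[cH:5][cH:8][cH:6]1.C[N:1]=[O:9]`

What happens to this reaction when the chloro group on C3 is swapped for an ethyl group?

Start with the ring of six atoms in which the bonds change: N1, C5, C8, C6, C3 and O9, closed into a loop by the two bonds that are still to form. In the chloro member, `Clc1ccco1` meets `CN=O`, and the whole step is `Cl[c:3]1o[cH:5][cH:8][cH:6]1.C[N:1]=[O:9]>>C[N:1]1[C@@H:5]2O[C@@:3](Cl)([CH:6]=[CH:8]2)[O:9]1`. The ethyl member starts from `CC[c:3]1[cH:6][cH:8][cH:5]o1` and the same partner, and it ends at `CC[C@@:3]12[CH:6]=[CH:8][C@@H:5](O1)[N:1](C)[O:9]2`. Two bonds form, C5-N1 and C3-O9. In the same step C8-C6 rises to a double bond, while C6-C3, C5-C8 and N1-O9 each drop to a single bond. The transition state is endo in both members.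

Now look at where the change sits. The varied group stands on C3 itself, an atom that gains a bond. That leaves three things to ask. What happens to the barrier? What happens at the transition state, around the bond to C3? And where does each step end?

Take the barrier to begin with. Barriers are counted from the separated molecules; unless something else is named they are given in electronic energy, in the gas phase, at ωB97M-V/def2-TZVP//B3LYP-D3(BJ)/def2-SVP. With that convention in place, going from the ethyl member to the chloro member raises the barrier in electronic energy above the separated molecules at ωB97M-V/def2-TZVP//B3LYP-D3(BJ)/def2-SVP in the gas phase by 2.2 kcal/mol, from 16.2 kcal/mol to 18.4 kcal/mol.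

Next, the transition state of each member. Bond orders are Wiberg bond orders in the IAO basis, at B3LYP-D3(BJ)/def2-SVP. The group stands on C3. The bond to ask about is C3-O9, and beside it C5-N1, at the other end of the ring. With the chloro group on C3, which of these two has come further? C5-N1 is further along than C3-O9 at the transition state of the chloro member. And with the ethyl group on C3? C5-N1 is further along than C3-O9 at the transition state of the ethyl member. Now put the two structures next to each other, bond by bond. The two members are about the same in the C5-N1 distance, the C3-O9 distance, the share of its change in bond order that C5-N1 has made and the share of its change in bond order that C3-O9 has made, all at the transition state. Where does the saddle point stand on the way from reactants to product? The transition state is central in both members.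

That leaves the far side of the step, the two products. The reaction energy in electronic energy between the separate, relaxed molecules of the two sides at ωB97M-V/def2-TZVP//B3LYP-D3(BJ)/def2-SVP in the gas phase for the ethyl member, -9.5 kcal/mol, and that for the chloro member, -8.8 kcal/mol, are about the same.

Finally, look at the pair of barriers once more: the barrier in electronic energy above the separated molecules at B3LYP-D3(BJ)/def2-SVP in the gas phase for the chloro member, 13.0 kcal/mol, is higher than that for the ethyl member, 11.1 kcal/mol.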